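Take the step `c1cn[n:5][cH:4]c1>>c1[cH+]c[c-:4][nH:5]n1`, in which a hydrogen of a six-membered ring with two adjacent nitrogens changes its place. How high is the barrier above the reactant, and how long are N5-H4 and C4-H4 at the transition state?

The energies at ωB97X-D3/def2-TZVP are enthalpies in the gas phase, each side as the set optimised it: the energies and the saddle point come from the data set of Grambow, Pattanaik and Green, which checked that the motion of the imaginary mode fits the bonds that change and reports no path followed down from the saddle point. Ours, at B3LYP-D3(BJ)/def2-SVP on the set's geometries, are the bond orders (Wiberg, IAO basis), the IAO charges and any energy named at that level.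

Which bonds change? In the reactant `c1c[cH:4][n:5]nc1` H4 sits on the ring carbon C4, whose ring neighbour is N5. In the product `[c-:4]1c[cH+]cn[nH:5]1` the former H4 sits on N5, and C4 is drawn with a negative formal charge. C4-H4 breaks and N5-H4 forms. Nothing else in the drawn skeleton is rebonded.

What kind of transition state is this? C4 and N5 are bonded to each other, so H4, C4 and N5 make a ring of three atoms.

What would one expect for the barrier? The forecaster reasoned that a hydrogen bridging two bonded ring atoms should be forced into a strongly bent arrangement with nothing to soften it. It reasoned that the product should be a high-energy ylide, so that the saddle point would be pushed up with it. The forecaster thought that the second nitrogen next to N5 would make N5 a weaker acceptor for the hydrogen.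

For the climb the calculation gives a barrier above the reactant that comes to 81.3 kcal/mol. On the height: the blind forecast of 70.0 kcal/mol for the barrier was 11.3 kcal/mol too low.

Where does the product stand? The calculation gives a reaction energy of 34.5 kcal/mol. For the way back it gives a reverse barrier above the product that comes to 46.8 kcal/mol.

Where would the hydrogen sit? The forecaster pictured H4 almost symmetrically between the two ring atoms, and it expected the bond to carbon to be stretched and the bond to nitrogen to be nearly formed.

The reference lengths in the calculation are C4-H4 at 1.08 Å in the reactant and N5-H4 at 1.01 Å in the product. The saddle point shows lengths of 1.19 Å for N5-H4 and 1.36 Å for C4-H4 at the transition state. On the forming bond: the forecast of 1.32 Å for N5-H4 was 0.13 Å too long, which counts as a hit. On the breaking bond: the forecast of 1.34 Å for C4-H4 was 0.02 Å too short, which counts as a hit.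

How much bonding does each contact hold there? The calculation gives N5-H4 with a bond order of 0.45 and C4-H4 with a bond order of 0.40.

Answer: a barrier of 81.3 kcal/mol above the reactant at ωB97X-D3/def2-TZVP; N5-H4 at 1.19 Å and C4-H4 at 1.36 Å at the transition state.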